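Start with what the drawing shows, and take nothing else on trust. The reactant `C/[CH:3]=[CH:4]/[C:7](O)(O)[CH:9]=[CH2:1]` has a central carbon, C7, that carries two hydroxyl groups and two alkenyl arms. One arm is a vinyl group, C9 joined to the methylene end C1. The other arm is a propenyl group, in which C4 is bonded to C7 and C3 carries a methyl group and the hydrogen H3. The products are `C[C:3]#[CH:4]` and `O[C:7](O)=[CH:9][CH3:1]`.

Comparing the two sides gives the list of changes. C1-H3 forms. H3-C3 breaks, and C7-C4 breaks as well. C3-C4 rises to a triple bond in the alkyne, C7-C9 rises to a double bond, and C1-C9 drops to a single bond. Counting round C1, H3, C3, C4, C7 and C9, the reacting atoms form a ring of six atoms at the transition state.

The drawing leaves several things open. Where along the path does the transition state lie? Does the hydrogen leave C3 in step with its arrival at C1? Is there one stage or are there several? How high is the barrier?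

Two conventions have to be fixed, or the numbers mean nothing. For the bonds, by bond order is meant the Wiberg bond order in the IAO basis. For the energies, barriers are counted from the minimum at the reactant end of the path; unless something else is named they are given in electronic energy, in the gas phase, at B3LYP-D3(BJ)/def2-SVP.

What needs to be known near the reactant end is where H3 stands relative to its two carbons, and what the link from C7 to the propenyl arm looks like. In the calculation, 4% into the stretch of the path in which the bonds change, the electronic energy at B3LYP-D3(BJ)/def2-SVP in the gas phase stands at 22.9 kcal/mol above the minimum at the reactant end of the path; C1-H3 is 1.93 Å long (bond order 0.04), H3-C3 is 1.09 Å long (0.89), C7-C4 is 1.65 Å long (0.90).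

The next thing to ask is whether anything interrupts the way from there to the products. According to the computed profile, the path runs in one stage.

Then the position of the top. On the computed path, the transition state comes at 61% of the stretch of the path in which the bonds change. A position along the path is one measure; the bonds themselves are another, and judged by how far the bond changes have come, the transition state is central.

Now the hydrogen, which sits between two carbons at that point. How does its old bond compare with its new one there? The bond orders say that H3-C3 and C1-H3 are about equally far along at the transition state. For each of the three bonds that form or break, the place of its own midpoint can also be asked for. The analysis finds that C7-C4 reaches half of its change at 55% of the stretch of the path in which the bonds change, H3-C3 reaches half of its change at 59% of that stretch, and C1-H3 reaches half of its change at 60% of that stretch.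

The height is the number that a sceptic wants from more than one method. The path's own top corresponds to a 61.9 kcal/mol barrier in electronic energy above the minimum at the reactant end of the path at B3LYP-D3(BJ)/def2-SVP in the gas phase. A single-point energy on the same geometries yields a 69.1 kcal/mol barrier in electronic energy above the minimum at the reactant end of the path at ωB97M-V/def2-TZVP//B3LYP-D3(BJ)/def2-SVP in the gas phase.

What remains is the product end: look at the former H3 on C1, at its distance from C3, and at the gap between C7 and C4 where the two fragments part. There, 99% into the stretch of the path in which the bonds change, the electronic energy at B3LYP-D3(BJ)/def2-SVP in the gas phase stands at 43.4 kcal/mol above the minimum at the reactant end of the path; C1-H3 is 1.11 Å long (bond order 0.90), H3-C3 is 2.03 Å long (0.04), C7-C4 is 2.44 Å long (0.05).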